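`CS(=O)(=O)[N:8]=[N+:4]=[N-:6].Brc1ccc([C:5]#[CH:2])cc1`

Two bonds have to be made: N8-C2 forms and N6-C5 forms. No bond breaks. N4-N6 is a double bond in the azide as drawn, C2-C5 is the triple bond of the alkyne, and both pairs of atoms stay joined. Let me write the reaction out: `CS(=O)(=O)[N:8]=[N+:4]=[N-:6].Brc1ccc([C:5]#[CH:2])cc1>>CS(=O)(=O)[n:8]1[n:4][n:6][c:5](-c2ccc(Br)cc2)[cH:2]1`. As drawn, from left to right, this step is a 1,3-dipolar cycloaddition of an azide to an alkyne.

I read the left side atom by atom. N8 carries the methyl sulfonyl group. N4 is the middle nitrogen, with the formal plus charge. N6 is the terminal nitrogen, with the formal minus charge. In the alkyne, C2 is the terminal carbon and carries the hydrogen. C5 carries the benzene ring, and that ring has bromine para to the alkyne.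

Now the right side. N8 is bonded to C2, and N6 is bonded to C5. So the sulfonyl nitrogen ends up on the terminal carbon, and the terminal nitrogen ends up on the carbon with the benzene ring. The new ring on the right has five atoms: three nitrogens and two carbons. The bromine and the sulfonyl group stay where they are on both sides. That settles the connectivity.

For the numbers I now turn to the calculation. The level is B3LYP-D3(BJ)/def2-SVP in the gas phase and the energies are given in electronic energy, unless something else is named; a barrier is counted from the complex of the two partners. Bond orders are Wiberg bond orders in the IAO basis.

Two pairs of atoms are the ones to watch: N8 with C2, N6 with C5. I look at them on the path. 25% into the stretch of the path in which the bonds change, the electronic energy at B3LYP-D3(BJ)/def2-SVP in the gas phase stands at 22.1 kcal/mol above the complex of the two partners; N8-C2 is 2.19 Å long (bond order 0.25), N6-C5 is 2.28 Å long (0.24).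

Where does the transition state lie? The transition state comes at 29% of the stretch of the path in which the bonds change. Judged by how far the bond changes have come, the transition state is early.

How high is the barrier of this step? The calculation gives a barrier of 22.3 kcal/mol in electronic energy above the complex of the two partners at B3LYP-D3(BJ)/def2-SVP in the gas phase. Beside it stands a barrier of 25.1 kcal/mol in electronic energy above the complex of the two partners at ωB97M-V/def2-TZVP//B3LYP-D3(BJ)/def2-SVP in the gas phase.

Do N8-C2 and N6-C5 change together or one after the other? N8-C2 and N6-C5 are about equally far along at the transition state. N8-C2 is half changed at 51% of the stretch of the path in which the bonds change, and N6-C5 is half changed at 54% of that stretch.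

Does the path run in one stage or in more? The path runs in one stage.

I return to the same atoms: N8 and C2, N6 and C5. 97% into the stretch of the path in which the bonds change, the electronic energy at B3LYP-D3(BJ)/def2-SVP in the gas phase stands at 41.2 kcal/mol below the complex of the two partners; N8-C2 is 1.43 Å long (bond order 1.16), N6-C5 is 1.44 Å long (1.19).

At 97% of that stretch the path is not yet at its end: the energy there lies 19.9 kcal/mol above the minimum at the product end of the path. The step has a reaction energy in electronic energy between the minima at the two ends of the path at B3LYP-D3(BJ)/def2-SVP in the gas phase that comes to -61.1 kcal/mol.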